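I begin with the forecaster at the drawing: `CO[CH2:2]/[CH:4]=[CH:7]\[CH:5]=[CH:1]\c1ccccc1>>CO/[CH:2]=[CH:4]/[CH:7]=[CH:5]\[CH2:1]c1ccccc1`. The forecaster reasoned that the Z arrangement about C4-C7 should bring C2 and C1 close enough for one hydrogen to bridge them. The step drawn here, read from left to right, is a [1,5]-sigmatropic hydrogen shift.

I read the structures before anything else. H2 sits on C2, and C2 also carries the methoxy group. C1 carries the phenyl ring. Three carbons lie between them: C4, C7 and C5. H2-C2 breaks and H2-C1 forms. C2-C4 rises to a double bond and C4-C7 drops to a single bond. C7-C5 rises to a double bond and C5-C1 drops to a single bond. That is the whole change as drawn.

Next question: how high is the climb? The forecaster reasoned that the methoxy group should ease the loss of hydrogen from C2. It reasoned that the oxygen lone pairs would weaken the carbon-hydrogen bond being broken. The forecaster expected the phenyl group to spread whatever charge or spin would gather at C1. Both effects should lower the barrier relative to the same diene without substituents. The forecaster argued that a hydrogen shared by two carbons would still cost activation. The forecaster concluded with one firm value for the free-energy barrier.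

Next question: what does the saddle look like? The forecaster expected the hydrogen to stand close to midway between C2 and C1. It reasoned that the oxygen on C2 would let H2-C2 stretch slightly more than H2-C1. The forecaster pictured a central transition state.

Now I turn to the calculation. Here the level is ωB97M-V/def2-TZVP//B3LYP-D3(BJ)/def2-SVP in the gas phase, energies are told in free energy (harmonic, 1 atm) and a barrier is measured from the minimum at the reactant end of the path, save where something else is named. For the climb, the calculation gives a barrier of 32.2 kcal/mol above the minimum at the reactant end of the path, in free energy (harmonic, 1 atm) at ωB97M-V/def2-TZVP//B3LYP-D3(BJ)/def2-SVP in the gas phase. The blind forecast of 34.0 kcal/mol for the barrier in free energy (harmonic, 1 atm) above the minimum at the reactant end of the path at ωB97M-V/def2-TZVP//B3LYP-D3(BJ)/def2-SVP in the gas phase turned out 1.8 kcal/mol too high, which counts as a hit. The balance of the whole step comes to a reaction energy of -2.7 kcal/mol between the minima at the two ends of the path, in free energy (harmonic, 1 atm) at ωB97M-V/def2-TZVP//B3LYP-D3(BJ)/def2-SVP in the gas phase.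

I move to the saddle itself. The optimised structure has a single imaginary frequency of 1563i cm-1. I take the breaking bond now. The reactant has H2-C2 at 1.11 Å at the reactant end of the path. The transition state has H2-C2 at 1.43 Å at the transition state. The forecast of 1.46 Å for H2-C2 turned out 0.03 Å too long, which counts as a hit.

Now the forming bond, at the same saddle. The transition state has H2-C1 at 1.45 Å. The forecast of 1.42 Å for H2-C1 turned out 0.03 Å too short, which counts as a hit. The product has H2-C1 at 1.10 Å at the product end of the path.

Distances alone leave the chain untold, and I want it too. Bond orders are Wiberg bond orders in the IAO basis and charges are IAO charges, at B3LYP-D3(BJ)/def2-SVP. Around the moving hydrogen I find a bond order of 0.45 for H2-C2 at the transition state and a bond order of 0.44 for H2-C1. The C2 end of the chain shows a bond order of 1.30 for C2-C4 and a bond order of 1.45 for C4-C7. The C1 end shows a bond order of 1.48 for C7-C5 and a bond order of 1.32 for C5-C1.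

How far has each bond come? For the breaking bond, H2-C2 has covered 51% of the way to its product bond order. For the forming bond, H2-C1 has covered 47% of the way to its product bond order. Across the pair, on average the two forming and breaking bonds stand at 49% of their change in bond order. In the motion across the saddle, H2-C2 makes up 50% of the stretching of the two forming and breaking bonds in the imaginary mode. The partner bond gives its own figure: H2-C1 makes up 50% of the stretching of the two forming and breaking bonds in the imaginary mode. Over the full path, along the path the bonds change in one stage. That leaves the look of the saddle: the blind forecast that the transition state would be central holds: this is a central transition state.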